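A: Take the bonds in this step: `COC(=O)C1CCC[C:6](=[O+:8][O-:9])CCC1>>COC(=O)C1CCC[C:6]2(CCC1)[O:8][O:9]2`. The new bond is C6-O9, and C6-O8 drops to a single bond. As drawn, no bond breaks.

B: What do the two sides look like around those atoms?

A: On the left, C6 is double-bonded to O8, which carries a positive formal charge, and O9 carries a negative one. On the right, C6, O8 and O9 form a three-membered ring with no formal charges, and C6 is also a member of the eight-membered carbon ring. The ester group is drawn alike on both sides.

A: The step drawn here, read from left to right, is a closure of a carbonyl oxide to a dioxirane.

B: Where do the structures of the saddle point and the minima come from?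

A: All of them were optimised at B3LYP-D3(BJ)/def2-SVP. Every other level here is a single point on those structures.

B: Then two questions are open. How high is the barrier at the level of the optimisation, and how far does the number differ at each other level?

A: The level is B3LYP-D3(BJ)/def2-SVP in the gas phase, the energies are given in electronic energy and a barrier is counted from the reactant at its lowest located minimum, unless something else is named. The calculation gives a 21.2 kcal/mol barrier at B3LYP-D3(BJ)/def2-SVP in the gas phase, in electronic energy, above the reactant at its lowest located minimum. For the whole step there is a reaction energy of -16.8 kcal/mol at B3LYP-D3(BJ)/def2-SVP in the gas phase, in electronic energy, between the reactant and the product, each at its lowest located minimum.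

B: What about B3LYP/6-31G(d)?

A: That level gives a 17.2 kcal/mol barrier at B3LYP/6-31G(d)//B3LYP-D3(BJ)/def2-SVP in the gas phase, in electronic energy, above the reactant at its lowest located minimum. The two ends of the step stand apart by a reaction energy of -21.2 kcal/mol at B3LYP/6-31G(d)//B3LYP-D3(BJ)/def2-SVP in the gas phase, in electronic energy, between the reactant and the product, each at its lowest located minimum. As for the shift, in electronic energy in the gas phase, the change from B3LYP-D3(BJ)/def2-SVP to B3LYP/6-31G(d)//B3LYP-D3(BJ)/def2-SVP lowers the barrier, counted from the reactant at its lowest located minimum, by 4.0 kcal/mol.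

B: And PBE0-D3(BJ)/def2-TZVP, on the same structures?

A: There the step has a 19.0 kcal/mol barrier at PBE0-D3(BJ)/def2-TZVP//B3LYP-D3(BJ)/def2-SVP in the gas phase, in electronic energy, above the reactant at its lowest located minimum, and its ends are separated by a reaction energy of -21.6 kcal/mol at PBE0-D3(BJ)/def2-TZVP//B3LYP-D3(BJ)/def2-SVP in the gas phase, in electronic energy, between the reactant and the product, each at its lowest located minimum. In electronic energy in the gas phase, the change from B3LYP-D3(BJ)/def2-SVP to PBE0-D3(BJ)/def2-TZVP//B3LYP-D3(BJ)/def2-SVP lowers the barrier, counted from the reactant at its lowest located minimum, by 2.2 kcal/mol.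

B: Now M06-2X/def2-TZVP. What does the saddle point come to there?

A: This single point yields a 19.8 kcal/mol barrier at M06-2X/def2-TZVP//B3LYP-D3(BJ)/def2-SVP in the gas phase, in electronic energy, above the reactant at its lowest located minimum, along with a reaction energy of -25.0 kcal/mol at M06-2X/def2-TZVP//B3LYP-D3(BJ)/def2-SVP in the gas phase, in electronic energy, between the reactant and the product, each at its lowest located minimum. In electronic energy in the gas phase, the change from B3LYP-D3(BJ)/def2-SVP to M06-2X/def2-TZVP//B3LYP-D3(BJ)/def2-SVP lowers the barrier, counted from the reactant at its lowest located minimum, by 1.4 kcal/mol.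

B: One level remains, ωB97X-D/6-311+G(d,p). What stands there for the closure?

A: It comes out with a 20.1 kcal/mol barrier at ωB97X-D/6-311+G(d,p)//B3LYP-D3(BJ)/def2-SVP in the gas phase, in electronic energy, above the reactant at its lowest located minimum, and with a reaction energy of -20.3 kcal/mol at ωB97X-D/6-311+G(d,p)//B3LYP-D3(BJ)/def2-SVP in the gas phase, in electronic energy, between the reactant and the product, each at its lowest located minimum. In electronic energy in the gas phase, the change from B3LYP-D3(BJ)/def2-SVP to ωB97X-D/6-311+G(d,p)//B3LYP-D3(BJ)/def2-SVP lowers the barrier, counted from the reactant at its lowest located minimum, by 1.1 kcal/mol.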